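Start with what the drawing can vouch for. In `CC(=O)[C:2]1=[CH:6]CCCC1` a ring of six carbons holds the double bond C2-C6. The acetyl group sits directly on C2, and C6 carries one hydrogen and a ring methylene. The other molecule, `[N-:1]=[N+:4]=[O:9]`, is a chain of three atoms: N1 at one end with a formal negative charge, N4 in the middle with a formal positive charge, O9 at the other end.

Which end of the chain goes to which carbon? The drawing allows two answers. On the acetyl-bearing carbon at oxygen path, drawn as `[N-:1]=[N+:4]=[O:9].CC(=O)[C:2]1=[CH:6]CCCC1>>CC(=O)[C@:2]12CCCC[C@H:6]1[N:1]=[N:4][O:9]2`, O9-C2 and N1-C6 are the new bonds. On the acetyl-bearing carbon at nitrogen path, drawn as `[N-:1]=[N+:4]=[O:9].CC(=O)[C:2]1=[CH:6]CCCC1>>CC(=O)[C@:2]12CCCC[C@H:6]1[O:9][N:4]=[N:1]2`, O9-C6 and N1-C2 are the new bonds. Either way two bonds form, a five-membered ring closes onto the six-membered one, and C2-C6 and O9-N4 each drop to a single bond. The products are `CC(=O)[C@]12CCCC[C@H]1N=NO2` and `CC(=O)[C@]12CCCC[C@H]1ON=N2`.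

Can the structures alone sort the two? The forecaster reasoned that N1 would be the nucleophilic end of the chain and O9 the electrophilic end, which is probably mistaken: in nitrous oxide the terminal nitrogen is usually the electrophilic end and the oxygen the nucleophilic one. The forecaster reasoned that the acetyl group should pull electron density unevenly out of the double bond, and that C6 would become the site a nucleophile wants. It argued that the smaller oxygen should go to the substituted carbon C2. The rival pairing was thought to reverse both preferences. The forecaster expected that the acetyl-bearing carbon at oxygen path would have the lower barrier.

Barriers are counted from the separated molecules; unless something else is named they are given in electronic energy, in the gas phase, at ωB97M-V/def2-TZVP//B3LYP-D3(BJ)/def2-SVP. The blind forecast that the acetyl-bearing carbon at oxygen path would have the lower barrier does not hold: the barrier in electronic energy above the separated molecules at ωB97M-V/def2-TZVP//B3LYP-D3(BJ)/def2-SVP in the gas phase on the acetyl-bearing carbon at oxygen path, 30.8 kcal/mol, and that on the acetyl-bearing carbon at nitrogen path, 30.1 kcal/mol, are about the same.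

A barrier says nothing about the shape of the saddle point, and that has to be looked at next. At each transition state the reacting atoms form a ring of five atoms, with the acetyl carbonyl group s-cis to the reacting double bond beside it. How long are the new bonds at that point? The optimised structure of the first pairing has lengths of 2.14 Å for O9-C2 and 1.92 Å for N1-C6 at the transition state of the acetyl-bearing carbon at oxygen path. Its rival has lengths of 2.01 Å for O9-C6 and 2.04 Å for N1-C2 at the transition state of the acetyl-bearing carbon at nitrogen path.

Now the size of the gap, asked plainly. The barrier in electronic energy above the separated molecules at ωB97M-V/def2-TZVP//B3LYP-D3(BJ)/def2-SVP in the gas phase of the acetyl-bearing carbon at nitrogen path and that of the acetyl-bearing carbon at oxygen path lie 0.7 kcal/mol apart, which counts as about the same. The acetyl-bearing carbon at nitrogen path and the acetyl-bearing carbon at oxygen path lie too close to name a winner.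

What, then, can be said of the two transition states themselves? For progress and charge a definition comes in here: by bond order is meant the Wiberg bond order in the IAO basis, by charge the IAO charge, at B3LYP-D3(BJ)/def2-SVP. N1-C6 is further along than O9-C2 at the transition state of the acetyl-bearing carbon at oxygen path. For the saddle points as wholes, the transition state is central in both paths.

What of the two end atoms of the chain? The charge on O9 at the transition state of the acetyl-bearing carbon at oxygen path, -0.31 e, is more negative than that at the transition state of the acetyl-bearing carbon at nitrogen path, -0.28 e, and the charge on N1 at the transition state of the acetyl-bearing carbon at oxygen path, -0.16 e, and that at the transition state of the acetyl-bearing carbon at nitrogen path, -0.18 e, are about the same. The ring carbons need the same question. They carry 0.02 e on C2 at the transition state of the acetyl-bearing carbon at oxygen path and -0.10 e on C6. The same pair shows -0.03 e on C6 at the transition state of the acetyl-bearing carbon at nitrogen path and -0.04 e on C2.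

Do the two products stand apart in energy? The reaction energy in electronic energy between the separate, relaxed molecules of the two sides at ωB97M-V/def2-TZVP//B3LYP-D3(BJ)/def2-SVP in the gas phase on the acetyl-bearing carbon at oxygen path, -9.7 kcal/mol, and that on the acetyl-bearing carbon at nitrogen path, -8.7 kcal/mol, are about the same.

One check remains: what do the barriers look like at the level used for the geometries? The barrier in electronic energy above the separated molecules at B3LYP-D3(BJ)/def2-SVP in the gas phase on the acetyl-bearing carbon at oxygen path, 25.2 kcal/mol, and that on the acetyl-bearing carbon at nitrogen path, 24.9 kcal/mol, are about the same.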